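`COC[C:9]1=[CH:1][C@@H:3](C)[N:4]=[N:7][CH2:8]1`

The reactant is a six-membered ring with two substituents. Its two adjacent nitrogens, N4 and N7, are joined by a double bond and are flanked by C3 and C8. C3 carries a methyl group and a hydrogen, while C8 is a ring methylene with no substituent. The one carbon-carbon double bond of the ring lies between C9 and C1: C9, next to C8, carries a methoxymethyl group, and C1, next to C3, carries a hydrogen.

The reaction as drawn is `COC[C:9]1=[CH:1][C@@H:3](C)[N:4]=[N:7][CH2:8]1>>COC[C:9](/[CH:1]=[CH:3]/C)=[CH2:8].[N:4]#[N:7]`. As drawn, from left to right, this step is a retro-Diels-Alder loss of dinitrogen from a 3,6-dihydropyridazine to a diene.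

Reading the two sides against each other, C3-N4 and C8-N7 break. C3-C1 rises to a double bond, and so does C9-C8. C1-C9 drops to a single bond, and N7-N4 ends as the triple bond of dinitrogen. The methyl group stays on C3 and the methoxymethyl group stays on C9.

How high is the barrier of this step? From which point on the path does the count begin, and what becomes of the number when the geometries stay and the level of the energy changes?

Energies are given in electronic energy at ωB97M-V/def2-TZVP//B3LYP-D3(BJ)/def2-SVP in the gas phase, unless something else is named, and a barrier is counted from the reactant at its lowest located minimum. On that convention the calculation arrives at a 12.5 kcal/mol barrier in electronic energy above the reactant at its lowest located minimum at ωB97M-V/def2-TZVP//B3LYP-D3(BJ)/def2-SVP in the gas phase.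

Two minima can serve as the starting point here: the lowest minimum that the reactant has, and the minimum that the path itself reaches at its reactant end. For the second, the calculation finds an 11.8 kcal/mol barrier in electronic energy above the minimum at the reactant end of the path at ωB97M-V/def2-TZVP//B3LYP-D3(BJ)/def2-SVP in the gas phase.

Now the levels, side by side. On the geometries optimised at B3LYP-D3(BJ)/def2-SVP, the saddle point's and those of the minima on both sides, the barrier in electronic energy above the reactant at its lowest located minimum in the gas phase comes to 8.6 kcal/mol at B3LYP-D3(BJ)/def2-SVP, 7.6 kcal/mol at B3LYP-D3(BJ)/6-31G(d), 11.2 kcal/mol at M06-2X/6-311+G(d,p), 13.9 kcal/mol at ωB97X-D/def2-SVP and 12.5 kcal/mol at ωB97M-V/def2-TZVP.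

Each of these can also be set beside the level at which the geometries were optimised. In electronic energy in the gas phase, the change from B3LYP-D3(BJ)/def2-SVP to M06-2X/6-311+G(d,p)//B3LYP-D3(BJ)/def2-SVP raises the barrier, counted from the reactant at its lowest located minimum, by 2.6 kcal/mol. In the same comparison, in electronic energy in the gas phase, the change from B3LYP-D3(BJ)/def2-SVP to ωB97X-D/def2-SVP//B3LYP-D3(BJ)/def2-SVP raises the barrier, counted from the reactant at its lowest located minimum, by 5.3 kcal/mol.

Where does the step lead? The path runs on to the diene `C=C(/C=C/C)COC` and `N#N`, and the calculation gives a reaction energy of -35.8 kcal/mol in electronic energy between the minima at the two ends of the path at ωB97M-V/def2-TZVP//B3LYP-D3(BJ)/def2-SVP in the gas phase. Beside it stands a reaction energy of -32.3 kcal/mol in electronic energy between the minima at the two ends of the path at B3LYP-D3(BJ)/def2-SVP in the gas phase.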